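Question: what barrier does this step have at each of two levels of theory on one set of geometries, where does it stand among the steps of its class, and what is to be allowed for on a next step of that class?

The step as drawn is `[CH3:9][OH:7].C/[CH:8]=[N:1]/c1ccc(OC(F)(F)F)cc1>>[CH2:9]=[O:7].C[CH2:8][NH:1]c1ccc(OC(F)(F)F)cc1`. As drawn, from left to right, this step is an uncatalysed transfer of two hydrogens from an alcohol to an imine.

The alcohol is methanol, `[CH3:9][OH:7]`. Its carbon C9 carries three hydrogens, one of them named H9, and its oxygen O7 carries the single hydrogen H7; C9 and O7 are joined by a single bond and carry no other group. The imine is `C/[CH:8]=[N:1]/c1ccc(OC(F)(F)F)cc1`. Its carbon C8 carries a methyl group and one hydrogen, its nitrogen N1 carries a six-membered benzene ring directly, and C8 and N1 are joined by a double bond. That ring bears a trifluoromethoxy group para to N1. The methyl group, the ring and the trifluoromethoxy group hold none of the bonds that change, and the other two hydrogens on C9 stay where they are.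

One hydrogen passes from carbon to carbon: H9-C9 breaks and H9-C8 forms. The other passes from oxygen to nitrogen: O7-H7 breaks and H7-N1 forms. Each end of the imine double bond receives one hydrogen. Between the heavy atoms, C9-O7 rises to a double bond and C8-N1 drops to a single bond.

The products are formaldehyde, `[CH2:9]=[O:7]`, with C9 now bearing two hydrogens, and the secondary amine `C[CH2:8][NH:1]c1ccc(OC(F)(F)F)cc1`, with C8 now bearing two hydrogens beside its methyl group and N1 now bearing the former H7.

The geometries come from B3LYP-D3(BJ)/def2-SVP; the barriers, electronic energies in the gas phase, count from the separated molecules. +11.3 kcal/mol: by so much this step's barrier moves from B3LYP-D3(BJ)/def2-SVP, 18.5 kcal/mol, to ωB97M-V/def2-TZVP, 29.8 kcal/mol. The class's own record, 50 steps computed alike: a median move of +10.6 kcal/mol, eight of ten from +10.3 kcal/mol to +12.3 kcal/mol: this step lies inside that span. What to allow for on a next step of this class computed alike: 1.7 kcal/mol around the barrier at B3LYP-D3(BJ)/def2-SVP with the class's median added, as in eight of ten or more of these steps. This step's own sum, 29.1 kcal/mol, misses its barrier at ωB97M-V/def2-TZVP by 0.7 kcal/mol: within the allowance; without the median added the miss is 11.3 kcal/mol; this step is itself among the 50 steps counted.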